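`CO[B:9](OC)[CH2:7]/[CH:6]=[CH:5]\C.FC(F)[CH:8]=[O:2]`

Notes for later, on a boron reagent meeting an aldehyde. Boron B9 carries two methoxy groups and a methylene carbon, C7. C7 is bonded to C6, C6 is double-bonded to C5, and C5 carries a methyl group, so the chain on boron is a three-carbon allyl unit with a methyl group on its end carbon C5. In the other partner the aldehyde carbon C8 carries a difluoromethyl group and a hydrogen, and it is double-bonded to the oxygen O2. The step as drawn is `CO[B:9](OC)[CH2:7]/[CH:6]=[CH:5]\C.FC(F)[CH:8]=[O:2]>>CO[B:9](OC)[O:2][C@H:8](C(F)F)[C@H:5](C)[CH:6]=[CH2:7]`.

Now go through it atom by atom. On the left, B9 has one carbon and two oxygens on it; on the right, it has three oxygens, the two methoxy oxygens and O2. So B9-O2 forms and C7-B9 breaks. The new carbon-carbon bond is at the methyl-bearing end of the allyl unit, the end that was never bonded to boron: C5-C8 forms. C6-C7 rises to a double bond, so C7 ends up as a terminal methylene. C5-C6 drops to a single bond, and C5 now carries the methyl group, C6, C8 and its hydrogen. O2-C8 drops to a single bond, so the aldehyde carbon now carries O2, C5, the difluoromethyl group and its hydrogen. That makes two bonds that form and one that breaks, all in the same step. C5 and C8 are both stereocentres in the product as drawn, each with four different groups on it. At the saddle point O2, B9, C7, C6, C5 and C8 form a ring of six atoms, and that ring is a chair.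

How high is this chair saddle point? No structure was relaxed in a solvent: each number there rests on single points at the gas-phase geometries and is set against the gas phase; energies are electronic, at B3LYP-D3(BJ)/def2-SVP, the barrier counted from the complex of the two partners; 0.5 kcal/mol or less counts as about the same. The calculation gives this step a barrier of 8.0 kcal/mol in the gas phase. In the conductor-like model acetonitrile lowers the barrier by 1.0 kcal/mol and toluene lowers it by 0.5 kcal/mol: the second counts as about the same as in the gas phase. In SMD acetonitrile lowers the barrier by 0.6 kcal/mol and toluene lowers it by 0.1 kcal/mol: the second counts as about the same as in the gas phase. The conductor-like model and SMD lie within 0.5 kcal/mol of each other in the barrier, for each solvent. The charges are IAO charges. The labelled atoms as drawn are boron B9, the allyl carbons C7, C6 and C5, the aldehyde carbon C8 and its oxygen O2: at them C5-C8 forms, B9-O2 forms, C7-B9 breaks, C6-C7 rises to a double bond, C5-C6 drops to a single bond, and O2-C8 drops to a single bond. Signs aside, the labelled atoms bear 0.21 e less charge at the transition state than at the reactant end of the path. Take 100 steps computed alike whose labelled atoms bear over 0.10 e less charge, signs aside, at the transition state: acetonitrile in the conductor-like model lowers the barrier in 31 of them, leaves it about the same in 35 and raises it in 34; this step is among the 31 with the lower barrier; in SMD acetonitrile lowers this step's barrier.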